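Start at the reactant end of the path, with every bond still as drawn on the left: `FC(F)(F)C(F)(F)[C:6](CCC/[CH:1]=[CH:7]/[CH:2]=[CH2:3])=[CH2:4]>>FC(F)(F)C(F)(F)[C@:6]12CCC[C@@H:1]1[CH:7]=[CH:2][CH2:3][CH2:4]2`. The step drawn here, read from left to right, is an intramolecular Diels-Alder reaction.

Notes on the reactant, atom by atom. One open chain holds both reacting parts. C1, C7, C2 and C3 make up the diene: C1-C7 and C2-C3 are the double bonds, and the single bond C2-C7 joins them. C3 is a methylene end. C4 and C6 make up the alkene: C4 is another methylene end, and C6 carries no hydrogen. Three methylene groups form a tether from C6 to C1. C6 also bears the pentafluoroethyl group. The difluoromethylene carbon of that group stands directly on C6, and the trifluoromethyl group stands on that carbon. C1 bears one hydrogen and the tether. C7 and C2 bear one hydrogen each and no substituent.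

Now the bonds, read straight off the two drawings. C3-C4 forms and joins the two methylene ends. C1-C6 forms and joins the two carbons that carry the tether. C2-C7 rises to a double bond. C3-C2 drops to a single bond, C7-C1 drops to a single bond, and C4-C6 drops to a single bond. That makes six bonds changing in this one step, and none of them breaks.

The product is a fused bicycle, with a six-membered ring and a five-membered ring sharing one edge. The ring with the remaining double bond runs C1, C7, C2, C3, C4, C6 and closes on C1. The other ring runs from C1 through the three tether methylenes to C6, so C1-C6 is the shared edge. C6 now has four carbon neighbours: the difluoromethylene carbon, a tether methylene, C1 and C4. C1 keeps its hydrogen, and its carbon neighbours are C7, C6 and a tether methylene. C3 and C4 are adjacent ring methylenes. Both C1 and C6 are drawn as stereocentres.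

How far a bond has come means the share that it has made of its change in Wiberg bond order between the path's two ends; energies are electronic, at B3LYP-D3(BJ)/def2-SVP, in the gas phase, counted from the minimum at the reactant end of the path. This step's barrier is 18.8 kcal/mol and its reaction energy -28.8 kcal/mol. The saddle point has C3-C4 at 2.22 Å (bond order 0.40) and C1-C6 at 2.27 Å (bond order 0.31). There the two forming bonds have come 36% of their way on the mean; in its class, 166 steps computed alike, the median is 35% and eight of ten lie between 33% and 38%: this step lies inside that span. Up to a reaction energy of -36.3 kcal/mol, their median, these steps make up the more downhill half, with saddle points at a median of 34%; the other half at 37%: in this class the bonds have come less far at the saddle points of the more downhill steps; this step is of the less downhill half. Beside two other classes computed alike, from the most downhill on, each with its median reaction energy and the median of how far the bonds have come at its saddle points: this step's class, 166 steps: -36.3 kcal/mol, 35%; a hetero-Diels-Alder reaction of a heterodiene with an alkene, 165 steps: -29.0 kcal/mol, 35%; an electrocyclic ring opening of a cyclobutenone to a vinylketene, 632 steps: -1.5 kcal/mol, 59%. On a next step of this step's class allow for 3 points to either side of the class's median: eight of ten or more of its steps lie within that; less far the more downhill that next step is.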